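Six atoms make up the ring in which the bonds change, and the reaction as drawn carries their labels: `Cl/[CH:4]=[CH:2]/[CH:5]=[CH2:3].CO/[CH:8]=[CH:6]/C#N>>CO[C@@H:8]1[C@@H:4](Cl)[CH:2]=[CH:5][CH2:3][C@H:6]1C#N`. As drawn, from left to right, this step is a Diels-Alder reaction. The methylene end C3 of `[CH2:3]=[CH:5]/[CH:2]=[CH:4]/Cl` meets C6, the carbon of `CO/[CH:8]=[CH:6]/C#N` that bears the cyano group. C4, which bears the chlorine, meets C8, which bears the methoxy group. Two bonds form, C3-C6 and C4-C8. C3-C5, C2-C4 and C6-C8 each drop to a single bond, and C5-C2 rises to a double bond. At the saddle point the reacting atoms C3, C5, C2, C4, C8 and C6 form a ring of six, and this saddle point is the endo one, with the cyano group as the reference group.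

The saddle point and the minima on both sides were optimised at B3LYP-D3(BJ)/def2-SVP, and each other level discussed here is a single point on those structures. How high is the barrier at the geometry's own level, what is the reaction energy there, and how far does each number differ at the other levels? Here the level is B3LYP-D3(BJ)/def2-SVP in the gas phase, energies are told in electronic energy and a barrier is measured from the separated molecules, save where something else is named. The climb to this saddle point comes out as a barrier of 18.0 kcal/mol in electronic energy above the separated molecules at B3LYP-D3(BJ)/def2-SVP in the gas phase. For the step as a whole the calculation yields a -37.7 kcal/mol reaction energy in electronic energy between the separate, relaxed molecules of the two sides at B3LYP-D3(BJ)/def2-SVP in the gas phase.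

Two of the other levels pair one name with two basis sets. What does M06-2X/6-31G(d) assign to the same structures? The calculation arrives at a barrier of 20.9 kcal/mol in electronic energy above the separated molecules at M06-2X/6-31G(d)//B3LYP-D3(BJ)/def2-SVP in the gas phase. The step as a whole comes to a -44.2 kcal/mol reaction energy in electronic energy between the separate, relaxed molecules of the two sides at M06-2X/6-31G(d)//B3LYP-D3(BJ)/def2-SVP in the gas phase. As a shift, with B3LYP-D3(BJ)/def2-SVP as the reference, M06-2X/6-31G(d)//B3LYP-D3(BJ)/def2-SVP gives a barrier, counted from the separated molecules, that is 2.9 kcal/mol higher, in electronic energy in the gas phase.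

And with the second basis set, M06-2X/6-311+G(d,p)? The climb now stands at a barrier of 21.4 kcal/mol in electronic energy above the separated molecules at M06-2X/6-311+G(d,p)//B3LYP-D3(BJ)/def2-SVP in the gas phase. Beside it stands a -41.6 kcal/mol reaction energy in electronic energy between the separate, relaxed molecules of the two sides at M06-2X/6-311+G(d,p)//B3LYP-D3(BJ)/def2-SVP in the gas phase. As a shift, with B3LYP-D3(BJ)/def2-SVP as the reference, M06-2X/6-311+G(d,p)//B3LYP-D3(BJ)/def2-SVP gives a barrier, counted from the separated molecules, that is 3.4 kcal/mol higher, in electronic energy in the gas phase.

Another level keeps the basis set of the geometry's own level. What does it assign? The same saddle point carries a barrier of 22.5 kcal/mol in electronic energy above the separated molecules at ωB97X-D/def2-SVP//B3LYP-D3(BJ)/def2-SVP in the gas phase. The two sides stand apart by a -44.7 kcal/mol reaction energy in electronic energy between the separate, relaxed molecules of the two sides at ωB97X-D/def2-SVP//B3LYP-D3(BJ)/def2-SVP in the gas phase. Counted as a shift, with B3LYP-D3(BJ)/def2-SVP as the reference, ωB97X-D/def2-SVP//B3LYP-D3(BJ)/def2-SVP gives a barrier, counted from the separated molecules, that is 4.5 kcal/mol higher, in electronic energy in the gas phase.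

Two levels remain, and they share one basis set. The first of them assigns a barrier of 24.6 kcal/mol in electronic energy above the separated molecules at ωB97M-V/def2-TZVP//B3LYP-D3(BJ)/def2-SVP in the gas phase. Its figure for the step as a whole is a -40.9 kcal/mol reaction energy in electronic energy between the separate, relaxed molecules of the two sides at ωB97M-V/def2-TZVP//B3LYP-D3(BJ)/def2-SVP in the gas phase. Counted as a shift, with B3LYP-D3(BJ)/def2-SVP as the reference, ωB97M-V/def2-TZVP//B3LYP-D3(BJ)/def2-SVP gives a barrier, counted from the separated molecules, that is 6.6 kcal/mol higher, in electronic energy in the gas phase. The second of them assigns a barrier of 19.8 kcal/mol in electronic energy above the separated molecules at PBE0-D3(BJ)/def2-TZVP//B3LYP-D3(BJ)/def2-SVP in the gas phase. Its figure for the step as a whole is a -40.8 kcal/mol reaction energy in electronic energy between the separate, relaxed molecules of the two sides at PBE0-D3(BJ)/def2-TZVP//B3LYP-D3(BJ)/def2-SVP in the gas phase. Counted as a shift, with B3LYP-D3(BJ)/def2-SVP as the reference, PBE0-D3(BJ)/def2-TZVP//B3LYP-D3(BJ)/def2-SVP gives a barrier, counted from the separated molecules, that is 1.8 kcal/mol higher, in electronic energy in the gas phase.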